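What is the barrier of the step `C[C:9]1=[CH:1][C:4](=O)[C@@H:6]1C1CCC1>>C/[C:9]([CH:1]=[C:4]=O)=[CH:6]\C1CCC1`, and how does its value depend on the way it is quoted?

The one bond that has to break is C4-C6, the link between the carbonyl carbon and the ring carbon that bears the cyclobutyl group. Three further bonds change order. C4-C1 rises to a double bond, and C4 ends up with double bonds to C1 and to its oxygen. C9-C6 rises to a double bond, which joins the carbon with the methyl group to the carbon with the cyclobutyl group. C1-C9 drops to a single bond. The four-membered ring that holds the carbonyl group is gone on the right-hand side, while the cyclobutyl ring stays as it is.

As drawn, from left to right, this step is an electrocyclic ring opening of a cyclobutenone to a vinylketene.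

How high does the saddle point between these two ends lie? To which kind of energy does that figure belong, and what becomes of it when the kind of energy, the level of theory or the medium changes? And where does the path end relative to its start?

An answer needs its terms fixed: unless something else is named, an energy here is an electronic energy at ωB97M-V/def2-TZVP on geometries from B3LYP-D3(BJ)/def2-SVP in the gas phase, and a barrier is counted from the reactant at its lowest located minimum. The step then has a barrier of 29.1 kcal/mol in electronic energy above the reactant at its lowest located minimum at ωB97M-V/def2-TZVP//B3LYP-D3(BJ)/def2-SVP in the gas phase.

The bare electronic energy is the start of a ladder of energies. Zero-point energy is the vibrational energy that a molecule keeps even in its lowest vibrational state. With that term included, the step has a barrier of 27.1 kcal/mol in electronic energy with zero-point energy above the reactant at its lowest located minimum at ωB97M-V/def2-TZVP//B3LYP-D3(BJ)/def2-SVP in the gas phase. Alongside this, going from electronic energy to electronic energy with zero-point energy at B3LYP-D3(BJ)/def2-SVP in the gas phase lowers the barrier, counted from the reactant at its lowest located minimum, by 2.0 kcal/mol.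

The next rung is enthalpy, where the calculation has a barrier of 27.3 kcal/mol in enthalpy above the reactant at its lowest located minimum at ωB97M-V/def2-TZVP//B3LYP-D3(BJ)/def2-SVP in the gas phase. Beside that figure, going from electronic energy to enthalpy at B3LYP-D3(BJ)/def2-SVP in the gas phase lowers the barrier, counted from the reactant at its lowest located minimum, by 1.8 kcal/mol.

Free energy comes next, and the step shows a barrier of 26.5 kcal/mol in free energy (harmonic, 1 atm) above the reactant at its lowest located minimum at ωB97M-V/def2-TZVP//B3LYP-D3(BJ)/def2-SVP in the gas phase. The corresponding shift is this: going from electronic energy to free energy (harmonic, 1 atm) at B3LYP-D3(BJ)/def2-SVP in the gas phase lowers the barrier, counted from the reactant at its lowest located minimum, by 2.6 kcal/mol.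

Once the low modes are treated after Grimme, the step has a barrier of 26.8 kcal/mol in free energy (low modes after Grimme, 1 atm) above the reactant at its lowest located minimum at ωB97M-V/def2-TZVP//B3LYP-D3(BJ)/def2-SVP in the gas phase. Here too there is a shift: going from electronic energy to free energy (low modes after Grimme, 1 atm) at B3LYP-D3(BJ)/def2-SVP in the gas phase lowers the barrier, counted from the reactant at its lowest located minimum, by 2.2 kcal/mol.

The standard state is the last rung. On the other standard state the two treatments give a barrier of 26.5 kcal/mol in free energy (harmonic, 1 M) above the reactant at its lowest located minimum at ωB97M-V/def2-TZVP//B3LYP-D3(BJ)/def2-SVP in the gas phase and a barrier of 26.8 kcal/mol in free energy (low modes after Grimme, 1 M) above the reactant at its lowest located minimum at ωB97M-V/def2-TZVP//B3LYP-D3(BJ)/def2-SVP in the gas phase.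

Now the kind of energy returns to the electronic one, the geometries stay fixed, and only the level of theory changes. The barrier in electronic energy above the reactant at its lowest located minimum in the gas phase, always with the saddle point and the minima on both sides as optimised at B3LYP-D3(BJ)/def2-SVP, comes to 26.3 kcal/mol at B3LYP-D3(BJ)/def2-SVP, 31.3 kcal/mol at ωB97X-D/def2-SVP, 29.4 kcal/mol at ωB97X-D/def2-TZVP and 29.1 kcal/mol at ωB97M-V/def2-TZVP.

Two of these figures can also be put as shifts. Set against B3LYP-D3(BJ)/def2-SVP, ωB97X-D/def2-SVP//B3LYP-D3(BJ)/def2-SVP raises the barrier, counted from the reactant at its lowest located minimum, by 4.9 kcal/mol, both in electronic energy in the gas phase. Set against B3LYP-D3(BJ)/def2-SVP, ωB97X-D/def2-TZVP//B3LYP-D3(BJ)/def2-SVP raises the barrier, counted from the reactant at its lowest located minimum, by 3.1 kcal/mol, both in electronic energy in the gas phase.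

Last comes the surrounding medium, with three continuum treatments in turn. Going from the gas phase to a conductor-like polarizable continuum model of acetonitrile at B3LYP-D3(BJ)/def2-SVP, in electronic energy, raises the barrier, counted from the reactant at its lowest located minimum, by 1.6 kcal/mol, and going from the gas phase to the SMD (solvation model based on density) continuum model of acetonitrile at B3LYP-D3(BJ)/def2-SVP, in electronic energy, raises the barrier, counted from the reactant at its lowest located minimum, by 1.7 kcal/mol. Going from the gas phase to a conductor-like polarizable continuum model of toluene at B3LYP-D3(BJ)/def2-SVP, in electronic energy, moves the barrier, counted from the reactant at its lowest located minimum, by 0.8 kcal/mol, which counts as about the same.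

Where does the step lead? The path has a reaction energy in electronic energy between the minima at the two ends of the path at B3LYP-D3(BJ)/def2-SVP in the gas phase that comes to 1.6 kcal/mol. The step has a reaction energy in electronic energy between the minima at the two ends of the path at ωB97M-V/def2-TZVP//B3LYP-D3(BJ)/def2-SVP in the gas phase that comes to 3.4 kcal/mol.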